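`COC(=O)C[C:1]#[N+:8][S-:6].N#CC[CH:7]=[CH2:2]`

Which bonds among C1, C2, S6, C7 and N8 have to be made and broken in the step `COC(=O)C[C:1]#[N+:8][S-:6].N#CC[CH:7]=[CH2:2]>>COC(=O)C[C:1]1=[N:8][S:6][C@@H:7](CC#N)[CH2:2]1`?

The step drawn here, read from left to right, is a 1,3-dipolar cycloaddition of a nitrile sulfide to an alkene.

Two bonds have to be made: C1-C2 joins the carbon end of the nitrile sulfide to the methylene end of the alkene, and S6-C7 joins its sulfur end to the substituted alkene carbon. No bond breaks outright, but C1-N8 drops to a double bond and C2-C7 drops to a single bond. On the left stand two molecules. In the nitrile sulfide, C1 is triple-bonded to N8, which carries a formal positive charge, and the terminal sulfur S6 on N8 carries a formal negative charge. C1 also bears a methylene group attached to a methyl ester. The partner is a terminal alkene: C2 is its methylene end, and C7 bears one hydrogen and a cyanomethyl group. On the right stands one molecule, with a five-membered ring of C1, N8, S6, C7 and C2 and no formal charges. The ester-bearing methylene group sits on C1 in that ring. C7 is a stereocentre, drawn with one configuration, and bears the hydrogen, the cyanomethyl group, S6 and C2.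

Each reaction energy is taken between the separate, relaxed molecules of the two sides; all energies are electronic energies in the gas phase; both levels are run on one set of geometries, from B3LYP-D3(BJ)/def2-SVP. This step's reaction energy is -50.7 kcal/mol at M06-2X/def2-TZVP and -56.6 kcal/mol at ωB97M-V/def2-TZVP, a shift of -5.9 kcal/mol. In this class, with 792 steps counted, shifts run from -6.6 kcal/mol to -5.3 kcal/mol in eight cases of ten, with a median of -6.0 kcal/mol; this step is among those counted and lies inside that span. As to a further step of the class, take 6.0 kcal/mol off the value at M06-2X/def2-TZVP, and the result estimates its reaction energy at ωB97M-V/def2-TZVP, give or take 0.7 kcal/mol, as far as that span reaches from the median; the margin tells how well the one level can stand in for the other in this class, not how accurate either is. On this step: -50.7 kcal/mol less 6.0 kcal/mol gives -56.7 kcal/mol; the value computed at ωB97M-V/def2-TZVP is -56.6 kcal/mol; the difference, 0.1 kcal/mol, is inside the margin.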